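In `C/[N:7]=[CH:3]\[C:6](=[O:4])[NH:5]C>>C[N:7]([CH:3]=[C:6]=[O:4])[NH:5]C`, the bond N5-N7 has to be made and the bond N5-C6 has to be broken. The class of this step gathers steps that start from one molecule, drawn from a public data set and recomputed at one level, in each of which, as here, a nitrogen-nitrogen bond forms, a carbon-nitrogen bond breaks, a carbon-carbon single bond becomes a double bond and a carbon-nitrogen double bond becomes a single bond. Membership goes by the changing bonds and by which of them share an atom, not by what else the molecule bears; the largest member has 9 non-hydrogen atoms. The reactant is an open chain in which an imine is joined to an amide. N7 carries a methyl group and is doubly bonded to C3. C3 bears one hydrogen and a single bond to C6, the carbonyl carbon, which holds O4 as its oxygen and N5 as its amide nitrogen. N5 bears one hydrogen and a methyl group. In this chain N5 and N7 are linked through C6 and C3, with no direct bond between them. The step takes N5, with its hydrogen and its methyl group, from C6 to N7. The bond C3-N7 drops to a single bond, and C6-C3 rises to a double bond. At the saddle point four of the five labelled atoms form a ring, and the other labelled atom lies outside it. The product is a ketene with a hydrazine nitrogen on C3: N7 now bears its methyl group, N5 and C3, all by single bonds, and C6 bears C3 and O4 alone. In this class one molecule passes through the saddle point; level, geometries and harmonic frequencies: B3LYP-D3(BJ)/def2-SVP, gas phase; both barriers count from the minimum at the reactant end of the path. The zero-point energy is the vibrational energy left at absolute zero; the saddle point's share less the starting point's is added to the electronic barrier. In electronic energy the barrier is 80.4 kcal/mol, with zero-point energy 79.0 kcal/mol: this step's correction comes to -1.4 kcal/mol. Among 56 steps of this class the correction runs from -2.8 kcal/mol to -1.5 kcal/mol in four cases of five, with -2.1 kcal/mol as its median; the step told here lies over that range. With only the electronic barrier of a further step in hand: take off 2.1 kcal/mol, keep 0.7 kcal/mol as margin; at least four of five counted steps lay inside. For this step the median correction gives 78.3 kcal/mol, the computed barrier 79.0 kcal/mol: a gap of 0.7 kcal/mol, inside the margin; the margin is the longer of that range's two sides from the median, so a step beyond the end nearer the median can still lie inside it.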